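The forecaster thought first of a small fused bicycle that should want to open. As drawn, the reactant `[H]/N=C\[C:2]12N[CH:1]1[C:8](O)=[N:3]2` has a three-membered ring and a four-membered ring that share one bond, C2-C1. The three-membered ring is completed by the amine nitrogen, the four-membered ring by C8 and N3. C2 also carries the imine side chain and C8 carries the hydroxyl group. In the product `[H]/N=C\[c:2]1[nH][cH:1][c:8](O)[n:3]1` the shared bond is gone and the same five atoms make up a single five-membered ring.

The forecaster reasoned that the shared bond should be long, weak and bent. It reasoned that cutting this bond would relax both small rings at once. The forecaster argued that the flat, delocalised ring of the product would give a very large driving force, and that some of this delocalisation should already help at the transition state. The imine side chain and the hydroxyl group were expected to feed into the new pi system and to help as well. Against all this the forecaster reasoned that the opening would be disfavoured by orbital symmetry, so that the barrier should not vanish. With two nitrogen atoms in the skeleton, the barrier was expected to stay under that of an all-carbon relative. For the geometry, the forecaster reasoned that the bond would have to stretch from a normal single-bond length to the nonbonded separation across the flat ring. It guessed a stretched length between these two ends, and in the forecaster's view the transition state would be central.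

Now to the computed path. The opening goes through one saddle point: the path has a single stage. The bond to follow is the shared one. The optimised reactant has C2-C1 measuring 1.49 Å at the reactant end of the path, and the saddle point has C2-C1 measuring 1.92 Å at the transition state. On that distance, the forecast of 1.95 Å for C2-C1 is 0.03 Å longer than the calculated value and counts as a hit.

A length alone tells only part of what is left of a bond. A word on definitions comes in here: bond orders are Wiberg bond orders in the IAO basis and charges are IAO charges, at B3LYP-D3(BJ)/def2-SVP. The saddle point shows C2-C1 with a bond order of 0.32 at the transition state. The ring around it has begun to rearrange, with C8-C1 with a bond order of 1.25, C8-N3 with a bond order of 1.29 and C2-N3 with a bond order of 1.11. The two carbons of the opening bond also take on opposite charge. The calculation finds C1 with a charge of -0.10 e at the reactant end of the path and C1 with a charge of -0.27 e at the transition state. Its partner is C2 with a charge of 0.19 e at the reactant end of the path and C2 with a charge of 0.38 e at the transition state. Counted as progress, C2-C1 has made 75% of its change in bond order. As to where the saddle point sits along the path, the blind forecast that the transition state would be central does not hold: the transition state is late.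

What remains is the cost and the payoff in energy. The convention is this: unless something else is named, an energy here is an electronic energy at M06-2X/def2-TZVP on geometries from B3LYP-D3(BJ)/def2-SVP in the gas phase, and a barrier is counted from the minimum at the reactant end of the path. For the whole step the two ends of the path are linked by a reaction energy of -67.7 kcal/mol in electronic energy between the minima at the two ends of the path at M06-2X/def2-TZVP//B3LYP-D3(BJ)/def2-SVP in the gas phase. The climb was evaluated with three functionals on the same structures. One of them yields a 23.4 kcal/mol barrier in electronic energy above the minimum at the reactant end of the path at B3LYP-D3(BJ)/def2-SVP in the gas phase. A second yields a 26.3 kcal/mol barrier in electronic energy above the minimum at the reactant end of the path at ωB97M-V/def2-TZVP//B3LYP-D3(BJ)/def2-SVP in the gas phase. The third comes out with a 27.5 kcal/mol barrier in electronic energy above the minimum at the reactant end of the path at M06-2X/def2-TZVP//B3LYP-D3(BJ)/def2-SVP in the gas phase. The blind forecast of 17.0 kcal/mol for the barrier in electronic energy above the minimum at the reactant end of the path at M06-2X/def2-TZVP//B3LYP-D3(BJ)/def2-SVP in the gas phase lies 10.5 kcal/mol under the calculated value.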